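`CC[CH:9]=[C:2]=O.CC(C)C=[C:8]=[O:7]`

Two new bonds have to be made here, C9-C8 and C2-O7, and two double bonds have to give way: C9-C2 drops to a single bond, and C8-O7 drops to a single bond. To keep the atoms straight, take the two ketenes in turn. One is `CC[CH:9]=[C:2]=O`, with the ethyl group on C9 and with C2 as its central carbon. The other is `CC(C)C=[C:8]=[O:7]`, with the isopropyl group on the carbon next to C8; here C8 is the central carbon and O7 its oxygen. Joining these atoms gives `CC[C@H:9]1[C:2](=O)[O:7]/[C:8]1=C\C(C)C`, with a four-membered ring of C9, C2, O7 and C8. In that ring C2 keeps its own oxygen as a carbonyl group, C9 keeps the ethyl group, and C8 carries a double bond to the carbon with the isopropyl group, outside the ring.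

As drawn, from left to right, this step is a [2+2] cycloaddition of two ketenes to a 4-alkylidene beta-lactone (the diketene type).

Anyone planning to make this ring wants to ask two things. How high is the barrier that this pair of ketenes has to pass? And how much does that number depend on the level of theory chosen? The saddle point and the minima on both sides were optimised at B3LYP-D3(BJ)/def2-SVP, and each other level here is a single point on those same structures. Throughout, energies are given in electronic energy at B3LYP-D3(BJ)/def2-SVP in the gas phase, unless something else is named, and a barrier is counted from the separated molecules.

Take the shifts ahead of the barriers themselves. Start with a change of basis set alone: in electronic energy in the gas phase, the change from B3LYP-D3(BJ)/def2-SVP to B3LYP-D3(BJ)/6-31G(d)//B3LYP-D3(BJ)/def2-SVP lowers the barrier, counted from the separated molecules, by 1.4 kcal/mol. Next comes a different functional on the original basis set: in electronic energy in the gas phase, the change from B3LYP-D3(BJ)/def2-SVP to PBE0-D3(BJ)/def2-SVP//B3LYP-D3(BJ)/def2-SVP lowers the barrier, counted from the separated molecules, by 3.2 kcal/mol. Then comes a level where functional and basis set both change: in electronic energy in the gas phase, the change from B3LYP-D3(BJ)/def2-SVP to M06-2X/6-311+G(d,p)//B3LYP-D3(BJ)/def2-SVP raises the barrier, counted from the separated molecules, by 1.4 kcal/mol.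

Now the barriers, in the same order. The starting level has a barrier in electronic energy above the separated molecules at B3LYP-D3(BJ)/def2-SVP in the gas phase that comes to 17.1 kcal/mol. The change of basis set leaves a barrier in electronic energy above the separated molecules at B3LYP-D3(BJ)/6-31G(d)//B3LYP-D3(BJ)/def2-SVP in the gas phase that comes to 15.7 kcal/mol. The change of functional gives a barrier in electronic energy above the separated molecules at PBE0-D3(BJ)/def2-SVP//B3LYP-D3(BJ)/def2-SVP in the gas phase that comes to 13.9 kcal/mol. The last single point gives a barrier in electronic energy above the separated molecules at M06-2X/6-311+G(d,p)//B3LYP-D3(BJ)/def2-SVP in the gas phase that comes to 18.5 kcal/mol.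

One question remains, on the whole change from the two ketenes to the ring: what does its energy come to at each level? The starting level has a reaction energy in electronic energy between the separate, relaxed molecules of the two sides at B3LYP-D3(BJ)/def2-SVP in the gas phase that comes to -32.3 kcal/mol. The change of basis set leaves a reaction energy in electronic energy between the separate, relaxed molecules of the two sides at B3LYP-D3(BJ)/6-31G(d)//B3LYP-D3(BJ)/def2-SVP in the gas phase that comes to -34.0 kcal/mol. The change of functional gives a reaction energy in electronic energy between the separate, relaxed molecules of the two sides at PBE0-D3(BJ)/def2-SVP//B3LYP-D3(BJ)/def2-SVP in the gas phase that comes to -40.0 kcal/mol. The last single point gives a reaction energy in electronic energy between the separate, relaxed molecules of the two sides at M06-2X/6-311+G(d,p)//B3LYP-D3(BJ)/def2-SVP in the gas phase that comes to -30.6 kcal/mol.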